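`C[CH:3]=[CH2:8].Fc1cc(F)cc([C:1](=[O:9])[O:7][OH:5])c1`

What does each side of this step hold, and which bonds differ between its two sides? As drawn, C3 carries a methyl group and one hydrogen, C8 is a methylene end, and O5 stands at the end of a peroxy chain on the carbonyl carbon C1, with H5 on O5 and with O7 between O5 and C1: `C[CH:3]=[CH2:8].Fc1cc(F)cc([C:1](=[O:9])[O:7][OH:5])c1>>C[C@@H:3]1[CH2:8][O:5]1.Fc1cc(F)cc([C:1]([OH:9])=[O:7])c1`. The step drawn here, read from left to right, is an epoxidation of an alkene by a peracid (the Prilezhaev reaction).

On the left stands propene, `[CH2:8]=[CH:3]C`, whose one double bond joins C3 to C8. Beside it stands the peracid `[O:9]=[C:1]([O:7][OH:5])c1cc(F)cc(F)c1`: C1 bears the double-bonded O9, the single-bonded O7 and a benzene ring with two fluorine atoms, each meta to the ring carbon attached to C1. On the right stands the epoxide `C[C@@H:3]1[CH2:8][O:5]1`, a three-membered ring of two carbons and one oxygen, with a methyl group on one ring carbon. That carbon, C3, is drawn with a defined configuration. Beside the epoxide stands the carboxylic acid `[O:7]=[C:1]([OH:9])c1cc(F)cc(F)c1`, which keeps the difluorinated aryl group on C1.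

C8-O5 and C3-O5 are new bonds, and O5-O7 is lost: O5 passes from O7 to the two alkene carbons. H5-O9 is a new bond, and O5-H5 is lost: H5 passes from O5 to O9. C8-C3 drops to a single bond. O7-C1 rises to a double bond, and C1-O9 drops to a single bond.

Both levels are run on one set of geometries, from B3LYP-D3(BJ)/def2-SVP; reaction energies are differences between the separate, relaxed molecules of the two sides; the energies are electronic, in the gas phase. The reaction energy of this step is -49.3 kcal/mol at B3LYP-D3(BJ)/def2-SVP, -51.1 kcal/mol at ωB97M-V/def2-TZVP, a shift of -1.8 kcal/mol. For this class (503 counted steps), the shift has its median at -2.0 kcal/mol; -2.8 kcal/mol to -1.4 kcal/mol holds eight of ten; this step, one of those counted, lies inside that span. Given a further step of the class, take 2.0 kcal/mol off its reaction energy at B3LYP-D3(BJ)/def2-SVP to estimate the one at ωB97M-V/def2-TZVP, usually to within 0.8 kcal/mol (how far that span reaches from its median); that margin is on the change of level alone. Worked on this step, -49.3 kcal/mol less 2.0 kcal/mol makes -51.3 kcal/mol; the value computed at ωB97M-V/def2-TZVP is -51.1 kcal/mol; the two values lie 0.2 kcal/mol apart, inside the margin.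

How often such an estimate holds was counted on some computed cases of the class; for further cases it may hold less often.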